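`Clc1ccccc1C[C:5]#[CH:8].C[B:6](C)[Cl:3]`

The terminal alkyne carbon C8 carries one hydrogen, C5 carries a methylene group leading to an ortho-chlorophenyl ring, and B6 in the other molecule carries two methyl groups and Cl3. The reaction as drawn is `Clc1ccccc1C[C:5]#[CH:8].C[B:6](C)[Cl:3]>>C[B:6](C)/[CH:8]=[C:5](/Cc1ccccc1Cl)[Cl:3]`. As drawn, from left to right, this step is a haloboration of an alkyne, boron and the halogen adding to one side over four centres. C8-B6 forms and C5-Cl3 forms, while B6-Cl3 breaks. On the right, the hydrogen remains on C8 and the methylene group on C5, and C8-C5 is drawn as a double bond.

How high is the saddle point that separates these two ends? One saddle point can be quoted as several correct numbers, so which number is meant by the barrier, and how far apart do the numbers stand?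

For the discussion of this case, unless the sentence names something else, read every energy as electronic energy at ωB97M-V/def2-TZVP on geometries from B3LYP-D3(BJ)/def2-SVP in the gas phase and every barrier as measured from the separated molecules. On that convention the step has a barrier that comes to 14.6 kcal/mol in electronic energy above the separated molecules at ωB97M-V/def2-TZVP//B3LYP-D3(BJ)/def2-SVP in the gas phase.

The next kind of energy brings in the zero-point term, and the step then shows a barrier that comes to 15.5 kcal/mol in electronic energy with zero-point energy above the separated molecules at ωB97M-V/def2-TZVP//B3LYP-D3(BJ)/def2-SVP in the gas phase. The enthalpy of activation is the difference in enthalpy between the saddle point and the separated molecules. For this step the calculation finds a barrier that comes to 14.9 kcal/mol in enthalpy above the separated molecules at ωB97M-V/def2-TZVP//B3LYP-D3(BJ)/def2-SVP in the gas phase. Free energy comes next, and the step has a barrier that comes to 28.6 kcal/mol in free energy (harmonic, 1 atm) above the separated molecules at ωB97M-V/def2-TZVP//B3LYP-D3(BJ)/def2-SVP in the gas phase. The barrier, counted from the separated molecules, rises by 14.0 kcal/mol when free energy (harmonic, 1 atm) takes the place of electronic energy at B3LYP-D3(BJ)/def2-SVP in the gas phase. With the treatment of low modes taken up, the value is a barrier that comes to 29.4 kcal/mol in free energy (low modes after Grimme, 1 atm) above the separated molecules at ωB97M-V/def2-TZVP//B3LYP-D3(BJ)/def2-SVP in the gas phase. The standard state is the remaining choice. The harmonic treatment then gives a barrier that comes to 26.7 kcal/mol in free energy (harmonic, 1 M) above the separated molecules at ωB97M-V/def2-TZVP//B3LYP-D3(BJ)/def2-SVP in the gas phase. The treatment of low modes gives a barrier that comes to 27.5 kcal/mol in free energy (low modes after Grimme, 1 M) above the separated molecules at ωB97M-V/def2-TZVP//B3LYP-D3(BJ)/def2-SVP in the gas phase.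

What happens when the structures stay as they are and only the level of theory is exchanged? In the calculation, with the saddle point and the minima on both sides kept as optimised at B3LYP-D3(BJ)/def2-SVP, the barrier in electronic energy above the separated molecules in the gas phase comes to 10.5 kcal/mol at B3LYP-D3(BJ)/def2-SVP, 18.3 kcal/mol at B3LYP/6-31G(d), 14.1 kcal/mol at B3LYP-D3(BJ)/def2-TZVP, 16.5 kcal/mol at M06-2X/6-311+G(d,p) and 14.6 kcal/mol at ωB97M-V/def2-TZVP. Each of these can also be read against the level of the geometries. The first comparison keeps the functional and its correction: set against B3LYP-D3(BJ)/def2-SVP, B3LYP-D3(BJ)/def2-TZVP//B3LYP-D3(BJ)/def2-SVP raises the barrier, counted from the separated molecules, by 3.6 kcal/mol; both barriers are in electronic energy in the gas phase. The second takes the uncorrected functional with another basis set: set against B3LYP-D3(BJ)/def2-SVP, B3LYP/6-31G(d)//B3LYP-D3(BJ)/def2-SVP raises the barrier, counted from the separated molecules, by 7.8 kcal/mol; both barriers are in electronic energy in the gas phase. The third brings in another functional: set against B3LYP-D3(BJ)/def2-SVP, M06-2X/6-311+G(d,p)//B3LYP-D3(BJ)/def2-SVP raises the barrier, counted from the separated molecules, by 6.0 kcal/mol; both barriers are in electronic energy in the gas phase.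

What does a continuum medium do to the barrier? At B3LYP-D3(BJ)/def2-SVP, in electronic energy, a conductor-like polarizable continuum model of acetonitrile in place of the gas phase lowers the barrier, counted from the separated molecules, by 1.9 kcal/mol. With the second model of that solvent, at B3LYP-D3(BJ)/def2-SVP, in electronic energy, the SMD (solvation model based on density) continuum model of acetonitrile in place of the gas phase lowers the barrier, counted from the separated molecules, by 2.0 kcal/mol. For the other solvent, at B3LYP-D3(BJ)/def2-SVP, in electronic energy, a conductor-like polarizable continuum model of toluene in place of the gas phase moves the barrier, counted from the separated molecules, by 1.0 kcal/mol: the two values count as about the same. Its second model completes the series: at B3LYP-D3(BJ)/def2-SVP, in electronic energy, the SMD (solvation model based on density) continuum model of toluene in place of the gas phase moves the barrier, counted from the separated molecules, by 0.7 kcal/mol: the two values count as about the same.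

The step leads to the boron-bearing alkene on the right. The path has a reaction energy that comes to -10.3 kcal/mol in electronic energy between the minima at the two ends of the path at B3LYP-D3(BJ)/def2-SVP in the gas phase. The step closes with a reaction energy that comes to -8.3 kcal/mol in electronic energy between the minima at the two ends of the path at ωB97M-V/def2-TZVP//B3LYP-D3(BJ)/def2-SVP in the gas phase.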